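I look at the azide: `Clc1ccc([N:8]=[N+:3]=[N-:6])cc1`. The chlorophenyl ring sits on N8. N3 is the middle nitrogen, and N6 is the bare terminal one. Now the alkene: `C[C:5](C)=[CH:2][N+](=O)[O-]`. C2 carries the nitro group and one hydrogen. C5 carries two methyl groups.

The azide offers two ends and the alkene offers two carbons, so there are two ways to pair them. I write one pairing: `Clc1ccc([N:8]=[N+:3]=[N-:6])cc1.C[C:5](C)=[CH:2][N+](=O)[O-]>>C[C:5]1(C)[N:8](c2ccc(Cl)cc2)[N:3]=[N:6][C@H:2]1[N+](=O)[O-]`. Here N8-C5 forms and N6-C2 forms, and the nitro-bearing carbon ends up at the terminal nitrogen. I write the other: `Clc1ccc([N:8]=[N+:3]=[N-:6])cc1.C[C:5](C)=[CH:2][N+](=O)[O-]>>C[C:5]1(C)[N:6]=[N:3][N:8](c2ccc(Cl)cc2)[C@H:2]1[N+](=O)[O-]`. Here N8-C2 forms and N6-C5 forms, and the nitro-bearing carbon ends up at the substituted nitrogen. Two bonds form on each path. On both, C5-C2 and N8-N3 drop to single bonds. Each product holds a five-membered ring of C2, C5 and the three nitrogens. Only the pairing differs.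

What would a forecaster make of this from the structures alone? The forecaster reasoned that the filled orbital of the azide would push into the empty orbital of the alkene. The forecaster reasoned, mistakenly, that the largest lobe of the filled orbital would lie on N6 (in an azide that lobe lies on the substituted nitrogen, here N8), and it reasoned that the largest lobe of the empty orbital would lie on C5. Matching those lobes as the forecaster placed them should pair N6 with C5 and N8 with C2. The forecaster argued that joining N8 to C5 would press the aryl ring against the two methyl groups. The forecaster expected that the path with the nitro-bearing carbon at the substituted nitrogen would have the lower barrier. The forecaster expected that a clear gap would separate the two.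

The setting, unless another is named: electronic energy, ωB97M-V/def2-TZVP//B3LYP-D3(BJ)/def2-SVP, the gas phase, with a barrier measured from the separated molecules. On the barriers, the blind forecast that the nitro-bearing carbon at substituted nitrogen path would have the lower barrier does not hold: the barrier in electronic energy above the separated molecules at ωB97M-V/def2-TZVP//B3LYP-D3(BJ)/def2-SVP in the gas phase on the nitro-bearing carbon at terminal nitrogen path, 18.4 kcal/mol, is lower than that on the nitro-bearing carbon at substituted nitrogen path, 20.1 kcal/mol. The blind forecast of 3.5 kcal/mol for the gap by which the nitro-bearing carbon at substituted nitrogen path would lie below the other, both barriers taken in electronic energy above the separated molecules at ωB97M-V/def2-TZVP//B3LYP-D3(BJ)/def2-SVP in the gas phase, came out 5.2 kcal/mol too large.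

Now I walk each path up to its transition state. By bond order is meant the Wiberg bond order in the IAO basis, at B3LYP-D3(BJ)/def2-SVP. I take the path with the nitro-bearing carbon at the terminal nitrogen. N8-C5 has made 37% of its change in bond order at the transition state of the nitro-bearing carbon at terminal nitrogen path, and N6-C2 has made 36% of its change in bond order. I can state that plainly: N8-C5 and N6-C2 are about equally far along at the transition state of the nitro-bearing carbon at terminal nitrogen path.

Now the other path, with the nitro-bearing carbon at the substituted nitrogen. N8-C2 has made 31% of its change in bond order at the transition state of the nitro-bearing carbon at substituted nitrogen path, and N6-C5 has made 45% of its change in bond order.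

I set the two barriers side by side. The barrier in electronic energy above the separated molecules at ωB97M-V/def2-TZVP//B3LYP-D3(BJ)/def2-SVP in the gas phase of the nitro-bearing carbon at substituted nitrogen path lies 1.7 kcal/mol above that of the nitro-bearing carbon at terminal nitrogen path. I commit to the verdict now: the nitro-bearing carbon at terminal nitrogen path is favoured over the nitro-bearing carbon at substituted nitrogen path, of the paths computed.

What sets the two saddle points apart? I go one question at a time. How far have the forming bonds come overall? The mean share of their change in bond order that the two forming bonds have made at the transition state of the nitro-bearing carbon at terminal nitrogen path, 37%, and that at the transition state of the nitro-bearing carbon at substituted nitrogen path, 38%, are about the same. How evenly do the two bonds of each path move? The synchronicity at the transition state of the nitro-bearing carbon at substituted nitrogen path, 0.81, is smaller than that at the transition state of the nitro-bearing carbon at terminal nitrogen path, 0.99. Where do the saddle points stand along the way? The transition state is early in both paths.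

Then I go on to the two rings themselves, `CC1(C)[C@H]([N+](=O)[O-])N=NN1c1ccc(Cl)cc1` and `CC1(C)N=NN(c2ccc(Cl)cc2)[C@H]1[N+](=O)[O-]`. The atoms are the same and the connections differ. What energy does each ring come to, measured from the starting pair? The reaction energy in electronic energy between the separate, relaxed molecules of the two sides at ωB97M-V/def2-TZVP//B3LYP-D3(BJ)/def2-SVP in the gas phase on the nitro-bearing carbon at substituted nitrogen path, -33.4 kcal/mol, is lower than that on the nitro-bearing carbon at terminal nitrogen path, -26.4 kcal/mol.

One question remains. What do the two barriers look like with the method that gave the geometries? The barrier in electronic energy above the separated molecules at B3LYP-D3(BJ)/def2-SVP in the gas phase on the nitro-bearing carbon at terminal nitrogen path, 13.3 kcal/mol, and that on the nitro-bearing carbon at substituted nitrogen path, 14.0 kcal/mol, are about the same.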